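`COC(=O)[CH:6]=[N+:4]=[N-:3].c1coc([C:7]#[CH:8])n1>>COC(=O)[C@H:6]1[N:4]=[N:3][C:7](c2ncco2)=[CH:8]1`

`CC[CH:6]=[N+:4]=[N-:3].c1coc([C:7]#[CH:8])n1>>CC[C@@H:6]1[N:4]=[N:3][C:7](c2ncco2)=[CH:8]1`

As drawn, from left to right, either reaction is a 1,3-dipolar cycloaddition of a diazo compound to an alkyne.

The alkyne is the same in both reactions: an oxazole ring with an ethynyl group on the ring carbon between its oxygen and its nitrogen. C7 is the alkyne carbon joined to that ring, and C8 is the terminal alkyne carbon, which carries a hydrogen. The other partner is a diazo compound in each case, with a chain of three atoms: C6 at the carbon end, N4 in the middle with the formal plus charge, and N3 at the far end with the formal minus charge. Two bonds form in each reaction: C6-C8 and N3-C7. Nothing is drawn as breaking. C6-N4 drops to a single bond, and C8-C7 goes from a triple bond to a double bond. The one change between the two reactions is the group on C6, an atom that gains a bond: the methoxycarbonyl member has the ester group there, and the ethyl member has an ethyl group. Each C6 also carries one hydrogen. Each product is a five-membered ring of C6, N4, N3, C7 and C8. C6 is its saturated carbon, holding that hydrogen and the varied group, and the oxazole ring stays on C7.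

No structure is optimised anew for the other kind of energy: geometries and harmonic frequencies are those of B3LYP-D3(BJ)/def2-SVP; the zero of both barriers is the separated molecules; every barrier below is computed at B3LYP-D3(BJ)/def2-SVP in the gas phase; which barrier is the lower is said only for gaps over 1.0 kcal/mol; for the free energies every molecule counts as an ideal gas at 1 atm and 298.15 K; the free energy, unlike the electronic energy, counts that two separate molecules give up free motion to reach one saddle point.

For the methoxycarbonyl member the barrier in electronic energy is 13.9 kcal/mol, for the ethyl member it is 7.3 kcal/mol; the ethyl member's is the lower by 6.6 kcal/mol.

In free energy the barrier is 26.0 kcal/mol for the methoxycarbonyl member and 20.4 kcal/mol for the ethyl member; between the two lies a gap of 5.6 kcal/mol, the ethyl member being the lower.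

The barriers move by +12.1 kcal/mol for the methoxycarbonyl member and by +13.1 kcal/mol for the ethyl member between electronic energy and free energy; the ethyl member's barrier less the methoxycarbonyl member's makes a gap of -6.6 kcal/mol before the change and of -5.6 kcal/mol after, a move of 1.0 kcal/mol.

With 407 pairs of 380 reactions of this class counted, a single barrier moves by a median of 12.9 kcal/mol, the gap of a pair by a median of 0.6 kcal/mol, signs left aside; eight of ten gaps stay within 1.1 kcal/mol; the order that is called in electronic energy, in 282 pairs, stands in free energy in 237, is turned round in 1 and is too close to call in 44; the count takes in this pair too.

As for a further pair of this class, the gap in electronic energy stands for the gap in free energy, give or take 1.1 kcal/mol in eight cases of ten; the barriers themselves move at least twice as far: 12.9 kcal/mol in the median against 0.6 kcal/mol; these numbers leave aside how near the harmonic treatment comes to the truth.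

This pair's own move of the gap, 1.0 kcal/mol, lies within the 1.1 kcal/mol that covers eight cases of ten; the pair's order holds: the ethyl member has the lower barrier in electronic energy and in free energy.

How often such an estimate holds was counted on some computed cases of the class; for further cases it may hold less often.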